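What can be trusted before any number? Only the drawing, so that comes first. The step as drawn is `C[S@:4](=[N:9]S(=O)(=O)c1ccco1)[C:5](C)(C)[CH3:1]>>C[S:4][NH:9]S(=O)(=O)c1ccco1.C[C:5](C)=[CH2:1]`. Sulfur S4 carries a methyl group, the double bond to N9 and the tertiary carbon C5. C5 bears three methyl groups, and one of them is C1 with its hydrogen H1. N9 bears a sulfonyl group that ends in a furan ring.

As drawn, from left to right, this step is a syn elimination of a sulfilimine over five centres, the nitrogen taking the beta hydrogen, giving an alkene and a sulfenamide.

Which bonds have to change? H1-N9 forms, while H1-C1 and C5-S4 break, C1-C5 rises to a double bond, and S4-N9 drops to a single bond.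

What could be foreseen from this alone? From the structures one would expect N9 to act as an internal base and to pull H1 from C1. The forecaster reasoned that one transition state would carry all these changes, with no ionic intermediate. It reasoned that an intramolecular step would keep the barrier in check. The forecaster argued that the tertiary carbon C5 would lower the barrier. It also expected the sulfonyl group to make N9 a weaker base and to slow the proton pull somewhat. The forecaster judged that the new nitrogen-hydrogen bond would nearly balance the bonds lost. It expected a slightly endothermic reaction energy in electronic terms.

Those are claims, and a sceptic asks for the height of the climb. Before any height means something, its convention has to be fixed. Unless something else is named, barriers are counted from the reactant at its lowest located minimum and given in electronic energy, in the gas phase, at ωB97M-V/def2-TZVP//B3LYP-D3(BJ)/def2-SVP. The calculation finds a barrier that comes to 32.6 kcal/mol above the reactant at its lowest located minimum, in electronic energy at ωB97M-V/def2-TZVP//B3LYP-D3(BJ)/def2-SVP in the gas phase. The blind forecast of 27.0 kcal/mol for the barrier in electronic energy above the reactant at its lowest located minimum at ωB97M-V/def2-TZVP//B3LYP-D3(BJ)/def2-SVP in the gas phase lies 5.6 kcal/mol under the calculated value.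

Where does the count begin? The path's own end offers a second zero, with a barrier that comes to 32.6 kcal/mol above the minimum at the reactant end of the path, in electronic energy at ωB97M-V/def2-TZVP//B3LYP-D3(BJ)/def2-SVP in the gas phase.

How much of the number belongs to the level of theory? With the saddle point and the minima on both sides kept as optimised at B3LYP-D3(BJ)/def2-SVP, the barrier in electronic energy above the reactant at its lowest located minimum in the gas phase comes to 20.4 kcal/mol at B3LYP-D3(BJ)/def2-SVP, 22.0 kcal/mol at B3LYP/6-31G(d), 27.3 kcal/mol at M06-2X/6-311+G(d,p), 27.9 kcal/mol at PBE0-D3(BJ)/def2-TZVP and 32.6 kcal/mol at ωB97M-V/def2-TZVP. A sceptic wants each rung of that ladder by itself. Going from B3LYP-D3(BJ)/def2-SVP to B3LYP/6-31G(d)//B3LYP-D3(BJ)/def2-SVP, in electronic energy in the gas phase, raises the barrier, counted from the reactant at its lowest located minimum, by 1.6 kcal/mol. In the same way, going from B3LYP-D3(BJ)/def2-SVP to M06-2X/6-311+G(d,p)//B3LYP-D3(BJ)/def2-SVP, in electronic energy in the gas phase, raises the barrier, counted from the reactant at its lowest located minimum, by 6.9 kcal/mol. Finally, going from B3LYP-D3(BJ)/def2-SVP to PBE0-D3(BJ)/def2-TZVP//B3LYP-D3(BJ)/def2-SVP, in electronic energy in the gas phase, raises the barrier, counted from the reactant at its lowest located minimum, by 7.5 kcal/mol.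

Where does the step lead? The path closes on a -1.8 kcal/mol reaction energy between the minima at the two ends of the path, in electronic energy at ωB97M-V/def2-TZVP//B3LYP-D3(BJ)/def2-SVP in the gas phase. The geometry's own level has a -11.3 kcal/mol reaction energy between the minima at the two ends of the path, in electronic energy at B3LYP-D3(BJ)/def2-SVP in the gas phase. Separation brings a 5.0 kcal/mol reaction energy between the separate, relaxed molecules of the two sides, in electronic energy at ωB97M-V/def2-TZVP//B3LYP-D3(BJ)/def2-SVP in the gas phase. As for the energy of the two sides, the blind forecast of 3.0 kcal/mol for the reaction energy in electronic energy between the separate, relaxed molecules of the two sides at ωB97M-V/def2-TZVP//B3LYP-D3(BJ)/def2-SVP in the gas phase lies 2.0 kcal/mol under the calculated value and counts as a hit.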